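`C[C:1](=[O:5])[N:6](c1ccc(F)cc1)[SiH3:9]`

Si9-O5 has to be made and Si9-N6 has to be broken: what are the two molecules of `C[C:1](=[O:5])[N:6](c1ccc(F)cc1)[SiH3:9]>>C/[C:1]([O:5][SiH3:9])=[N:6]\c1ccc(F)cc1`, and what stands at each reacting atom? As drawn, from left to right, this step is a 1,3-shift of a silyl group from nitrogen to oxygen. The reactant is an acetamide. Its carbonyl carbon C1 carries a methyl group, a double bond to O5 and a single bond to N6. N6 has three neighbours: C1, the silicon Si9 and a phenyl ring with fluorine para to the nitrogen. Si9 carries three hydrogens and has N6 as its fourth neighbour. The product is a silyl imidate, an isomer of the reactant. In it C1 carries the methyl group, O5 and N6. O5 has two neighbours, C1 and Si9, and N6 has two, C1 and the fluorophenyl ring. Si9-O5 is the new bond of the product, between the silicon and the former carbonyl oxygen, and Si9-N6, between that silicon and the amide nitrogen, is gone. C1-O5 drops to a single bond, and N6-C1 rises to a double bond.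

Only the level of the energy changes: the geometries are those of B3LYP-D3(BJ)/def2-SVP; electronic energies in the gas phase are used throughout; a reaction energy is the difference between the reactant and the product, each at its lowest located minimum. For this step the calculation gives a reaction energy of 3.1 kcal/mol at B3LYP-D3(BJ)/def2-SVP and of 1.6 kcal/mol at ωB97M-V/def2-TZVP, a shift of -1.5 kcal/mol. For this class (198 counted steps), the shift has a median of -1.7 kcal/mol, eight of ten from -2.9 kcal/mol to -1.3 kcal/mol; this step is among those counted and lies inside that span. On a further step of the class, its reaction energy at B3LYP-D3(BJ)/def2-SVP less 1.7 kcal/mol stands for the one at ωB97M-V/def2-TZVP, usually to within 1.2 kcal/mol (how far the span above reaches from its median); the margin is on the shift between the two levels alone, not on how accurate either level is. For this step the rule yields 3.1 kcal/mol less 1.7 kcal/mol, that is 1.4 kcal/mol; the value computed at ωB97M-V/def2-TZVP is 1.6 kcal/mol, a gap of 0.2 kcal/mol, inside the margin.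

How often such an estimate holds was counted on some computed cases of the class; for further cases it may hold less often.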